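`Br[c:6]1[cH:8][cH:5]o[cH:3]1.CS(=O)(=O)[C:7](C)=[CH2:4]`

Draw the two reactions side by side and one partner is the same in both: `Br[c:6]1[cH:8][cH:5]o[cH:3]1`, a five-membered ring with one oxygen and one bromine. The oxygen sits between C3 and C5, the bromine sits on C6, and C8 lies between C5 and C6. The other partner is an alkene with a methylene end, C4, and a second end, C7, which carries a methyl group and the group that varies. In one member that group is methylsulfonyl, as in `[CH2:4]=[C:7](C)S(C)(=O)=O`; in the other it is formyl, as in `[CH2:4]=[C:7](C)C=O`. C5-C7 and C3-C4 are the two bonds that form. C8-C6 rises to a double bond, while C5-C8, C6-C3 and C7-C4 drop to single bonds. The changed group sits directly on C7, an atom that gains a bond, and C4 is the carbon next to it.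

The forecaster reasoned that the formyl group would pull the empty orbital of the alkene down sharply. It reasoned that the methylsulfonyl group would lower that orbital less well through its sulfur. It thought that this larger group would also get in the way at C7. The forecaster expected the formyl member to have the lower barrier and guessed how wide the gap between the two would be.

The level is ωB97M-V/def2-TZVP//B3LYP-D3(BJ)/def2-SVP in the gas phase and the energies are given in electronic energy, unless something else is named; a barrier is counted from the separated molecules. Each member's transition state is the exo one; the endo paths are not compared here. The blind forecast that the formyl member would have the lower barrier does not hold: the barrier in electronic energy above the separated molecules at ωB97M-V/def2-TZVP//B3LYP-D3(BJ)/def2-SVP in the gas phase for the methylsulfonyl member, 17.2 kcal/mol, is lower than that for the formyl member, 20.6 kcal/mol. On the size of the gap, the blind forecast of 3.0 kcal/mol for the gap by which the formyl member would lie below the other, both barriers taken in electronic energy above the separated molecules at ωB97M-V/def2-TZVP//B3LYP-D3(BJ)/def2-SVP in the gas phase, came out 6.4 kcal/mol too large.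

For the change from formyl to methylsulfonyl at C7, the barrier in electronic energy above the separated molecules at ωB97M-V/def2-TZVP//B3LYP-D3(BJ)/def2-SVP in the gas phase of the methylsulfonyl member lies 3.4 kcal/mol below that of the formyl member. A second pair of barriers sits beside these. The barrier in electronic energy above the separated molecules at B3LYP-D3(BJ)/def2-SVP in the gas phase for the formyl member, 14.8 kcal/mol, is higher than that for the methylsulfonyl member, 11.8 kcal/mol.

Now the transition states. The group sits on C7. The next bond to look at is C5-C7. C5-C7 at the transition state of the methylsulfonyl member, 2.35 Å, is shorter than that bond at the transition state of the formyl member, 2.58 Å. The other new bond lies at the methylene end. C3-C4 at the transition state of the formyl member, 1.88 Å, is shorter than that bond at the transition state of the methylsulfonyl member, 1.96 Å.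

For what comes next, the bond orders are of Wiberg's kind, in the IAO basis and the charges are IAO charges, at B3LYP-D3(BJ)/def2-SVP. Each member's two bonds can now be set against each other: at the transition state of the methylsulfonyl member, C5-C7 is less advanced than C3-C4, and C3-C4 is further along than C5-C7 at the transition state of the formyl member. The transition state is central in both members.

Now the charges on the two alkene carbons, taken member against member. The charge on C7 at the transition state of the formyl member, -0.07 e, is more positive than that at the transition state of the methylsulfonyl member, -0.26 e. At the methylene end, the charge on C4 at the transition state of the methylsulfonyl member, -0.28 e, is more negative than that at the transition state of the formyl member, -0.25 e. On the ring side, the two members are about the same in the charge on C5 and the charge on C3, all at the transition state.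

There remains the place where the step ends. The reaction energy in electronic energy between the separate, relaxed molecules of the two sides at ωB97M-V/def2-TZVP//B3LYP-D3(BJ)/def2-SVP in the gas phase for the formyl member, -13.1 kcal/mol, is higher than that for the methylsulfonyl member, -18.8 kcal/mol.

Which distance at the transition state goes with the barrier in this pair?

In this pair the lower barrier in electronic energy above the separated molecules at ωB97M-V/def2-TZVP//B3LYP-D3(BJ)/def2-SVP in the gas phase goes with the longer C3-C4 distance at the transition state.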